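In `[CH2:5]=[CH:3][C@H:8]([O:7][C:6]#[N:2])c1ccc(OC)cc1` the carbon C8 carries three groups: a benzene ring with a methoxy group opposite, the vinyl group made of C3 and C5, and the cyanate oxygen O7. O7 is joined to C6, which is triply bonded to N2. In the product `COc1ccc(/[CH:8]=[CH:3]/[CH2:5][N:2]=[C:6]=[O:7])cc1` nitrogen sits on C5, so N2-C5 forms and O7-C8 breaks. C8-C3 rises to a double bond next to the ring, and C3-C5 drops to a single bond. C6-O7 rises to a double bond, and the triple bond N2-C6 goes to a double bond, leaving an isocyanate group. At the transition state the reacting atoms form a ring of six atoms.

The forecaster reasoned that the methoxy-bearing ring would steady positive character growing on C8 as the bond to oxygen stretches, so that the barrier should sit below that of a plain alkyl case. It reasoned that the isocyanate should be the steadier arrangement of the three atoms, and that the new double bond would gain from conjugation with the ring. The forecaster concluded that both gains should release energy.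

How high is the climb? As a convention, unless something else is named, an energy here is an electronic energy at ωB97M-V/def2-TZVP on geometries from B3LYP-D3(BJ)/def2-SVP in the gas phase, and a barrier is counted from the reactant at its lowest located minimum. The calculation gives a 14.3 kcal/mol barrier in electronic energy above the reactant at its lowest located minimum at ωB97M-V/def2-TZVP//B3LYP-D3(BJ)/def2-SVP in the gas phase. On the height of this saddle point, the blind forecast of 20.0 kcal/mol for the barrier in electronic energy above the reactant at its lowest located minimum at ωB97M-V/def2-TZVP//B3LYP-D3(BJ)/def2-SVP in the gas phase was 5.7 kcal/mol too high. Across the two sides the computed result is a reaction energy of -27.3 kcal/mol in electronic energy between the separate, relaxed molecules of the two sides at ωB97M-V/def2-TZVP//B3LYP-D3(BJ)/def2-SVP in the gas phase. The blind forecast of -23.0 kcal/mol for the reaction energy in electronic energy between the separate, relaxed molecules of the two sides at ωB97M-V/def2-TZVP//B3LYP-D3(BJ)/def2-SVP in the gas phase was 4.3 kcal/mol too high.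

The same saddle point carries other numbers when the kind of energy changes. With vibrations at rest included, the result is a 13.4 kcal/mol barrier in electronic energy with zero-point energy above the reactant at its lowest located minimum at ωB97M-V/def2-TZVP//B3LYP-D3(BJ)/def2-SVP in the gas phase. Thermal terms then lead to a 13.2 kcal/mol barrier in enthalpy above the reactant at its lowest located minimum at ωB97M-V/def2-TZVP//B3LYP-D3(BJ)/def2-SVP in the gas phase. Next in the sequence stands a 13.7 kcal/mol barrier in free energy (harmonic, 1 atm) above the reactant at its lowest located minimum at ωB97M-V/def2-TZVP//B3LYP-D3(BJ)/def2-SVP in the gas phase. As for the size of that step, going from electronic energy to free energy (harmonic, 1 atm) at B3LYP-D3(BJ)/def2-SVP in the gas phase moves the barrier, counted from the reactant at its lowest located minimum, by 0.6 kcal/mol, which counts as about the same. Treating the soft vibrations differently yields a 13.6 kcal/mol barrier in free energy (low modes after Grimme, 1 atm) above the reactant at its lowest located minimum at ωB97M-V/def2-TZVP//B3LYP-D3(BJ)/def2-SVP in the gas phase. The standard state of a free energy for dissolved species is a fixed concentration of one mole per litre in place of a fixed pressure. Referred to that state, the value is a 13.6 kcal/mol barrier in free energy (low modes after Grimme, 1 M) above the reactant at its lowest located minimum at ωB97M-V/def2-TZVP//B3LYP-D3(BJ)/def2-SVP in the gas phase.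

The starting point of the count is a further choice. Following the path back from the saddle point leads to a minimum of its own, and counting from there the optimised structures show a 13.4 kcal/mol barrier in electronic energy above the minimum at the reactant end of the path at ωB97M-V/def2-TZVP//B3LYP-D3(BJ)/def2-SVP in the gas phase.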